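`Oc1ccc(/[CH:4]=[CH:8]/[O:9][CH2:5][CH:2]=[CH2:3])cc1`

Notes to self on what "the barrier" means for this rearrangement. Start with the ring in which the bonds change: C4, C8, O9, C5, C2 and C3, six reacting atoms that make up the ring at the transition state, and the calculation has that ring as a chair. The reactant is `Oc1ccc(/[CH:4]=[CH:8]/[O:9][CH2:5][CH:2]=[CH2:3])cc1`. Reading along the chain, C4 carries the hydroxyphenyl group and is double-bonded to C8, C8 is attached to O9, O9 to the methylene C5, and C5 to the vinyl pair C2 and C3.

The product is `Oc1ccc([C@H:4]([CH2:3][CH:2]=[CH2:5])[CH:8]=[O:9])cc1`. Comparing the two drawings gives the bookkeeping. C4-C3 forms. O9-C5 breaks. C8-O9 rises to a double bond, which makes the aldehyde. C5-C2 rises to a double bond, the new terminal alkene. C4-C8 drops to a single bond, and C2-C3 drops to a single bond. One bond forms, one breaks, and C4 ends up as a stereocentre bearing the aryl ring, the allyl group and the aldehyde carbon.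

Questions to keep open. How high is the saddle point? From which minimum is that height counted? How does the number move when the same geometries are re-evaluated at other levels?

Convention before any energy: what follows is electronic energy at ωB97M-V/def2-TZVP on geometries from B3LYP-D3(BJ)/def2-SVP in the gas phase wherever nothing else is named, with each barrier counted from the reactant at its lowest located minimum.

With that zero, the chair saddle point has a barrier of 31.1 kcal/mol in electronic energy above the reactant at its lowest located minimum at ωB97M-V/def2-TZVP//B3LYP-D3(BJ)/def2-SVP in the gas phase.

There is a second starting point to keep apart from it in my head. Following the path back from the saddle point ends in a minimum of its own, and counting from there the calculation gives a barrier of 29.9 kcal/mol in electronic energy above the minimum at the reactant end of the path at ωB97M-V/def2-TZVP//B3LYP-D3(BJ)/def2-SVP in the gas phase.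

Now the level, geometries untouched. Side by side, the barrier in electronic energy above the reactant at its lowest located minimum in the gas phase, always with the saddle point and the minima on both sides as optimised at B3LYP-D3(BJ)/def2-SVP, comes to 25.5 kcal/mol at B3LYP-D3(BJ)/def2-SVP, 30.8 kcal/mol at M06-2X/6-311+G(d,p), 31.8 kcal/mol at M06-2X/6-31G(d), 30.1 kcal/mol at ωB97X-D/6-311+G(d,p) and 31.1 kcal/mol at ωB97M-V/def2-TZVP.

The shifts against the geometry's own level go one at a time. To begin, set against B3LYP-D3(BJ)/def2-SVP, M06-2X/6-311+G(d,p)//B3LYP-D3(BJ)/def2-SVP raises the barrier, counted from the reactant at its lowest located minimum, by 5.3 kcal/mol, both in electronic energy in the gas phase. Next, set against B3LYP-D3(BJ)/def2-SVP, M06-2X/6-31G(d)//B3LYP-D3(BJ)/def2-SVP raises the barrier, counted from the reactant at its lowest located minimum, by 6.3 kcal/mol, both in electronic energy in the gas phase. Finally, set against B3LYP-D3(BJ)/def2-SVP, ωB97X-D/6-311+G(d,p)//B3LYP-D3(BJ)/def2-SVP raises the barrier, counted from the reactant at its lowest located minimum, by 4.6 kcal/mol, both in electronic energy in the gas phase.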